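The starting material `[H]/N=C(/N)[N@@H+:8]([O-:7])[CH:4]=C` carries three things on N8: a hydrogen, the oxide oxygen O7 and the vinyl carbon C4, with the amidine carbon as its fourth neighbour. N8 is drawn with a positive charge and O7 with a negative one, side by side. In the product `[H]/N=C(/N)[NH:8][O:7][CH:4]=C` both formal charges are gone. The vinyl group now hangs on O7, and N8 keeps its hydrogen, the amidine carbon and the oxygen. Reading one drawing against the other, two bonds change: C4-O7 forms and N8-C4 breaks. The bond between N8 and O7 is single in both drawings and stays in place. C4 therefore moves from one atom to its direct neighbour, and the three reacting atoms C4, O7 and N8 make a ring of three atoms at the transition state.

How high is the barrier for such a shift of a vinyl carbon from nitrogen to oxygen? Related reactions offer a starting value. What makes them related, and how many are there?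

The class is defined by the bonds that form and break (C4-O7 forms, and N8-C4 breaks), by one reactant molecule and by the RGD1 data set, computed anew at B3LYP-D3(BJ)/def2-SVP; nothing else is shared by rule. The numbers of the class are counted over the 47 reactions of this class from the RGD1 data set that we have computed anew, each with a path of our own that joins its two ends.

For the energies, what follows is electronic energy at ωB97M-V/def2-TZVP on geometries from B3LYP-D3(BJ)/def2-SVP in the gas phase wherever nothing else is named, with each barrier counted from the minimum at the reactant end of the path. How well does such a collection tell the barrier of one of its own? The test on the collection itself yields a mean absolute error of 8.0 kcal/mol for the card's own estimate of the barrier in electronic energy (the median of the other members), each member left out in turn. That is the yardstick to keep beside whatever comes next.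

The anchor is a median barrier of the class of 27.2 kcal/mol in electronic energy above the minimum at the reactant end of the path. It is a median and is not this reaction's barrier. On the energy of reaction the collection shows a median reaction energy of the class of -24.0 kcal/mol in electronic energy.

Now to the vinyl compound at hand: the class card's estimate of 26.9 kcal/mol for the barrier in electronic energy above the minimum at the reactant end of the path at ωB97M-V/def2-TZVP//B3LYP-D3(BJ)/def2-SVP in the gas phase, made without this reaction, came out 7.7 kcal/mol too low.

The calculation on this molecule itself finds a barrier of 34.6 kcal/mol in electronic energy above the minimum at the reactant end of the path at ωB97M-V/def2-TZVP//B3LYP-D3(BJ)/def2-SVP in the gas phase. Across the whole step it comes out with a reaction energy of -23.4 kcal/mol in electronic energy between the minima at the two ends of the path at ωB97M-V/def2-TZVP//B3LYP-D3(BJ)/def2-SVP in the gas phase. As for where the saddle point lies along the way, this is an early transition state.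

What remains is the geometry of the three-atom ring. How long are the two changing bonds when C4 is held between N8 and O7? For the forming bond, the related reactions show a median C4-O7 length of 1.71 Å at the transition states of the class and a 90th-percentile C4-O7 length of 2.05 Å. For the breaking bond, their spread runs between a 10th-percentile N8-C4 length of 1.53 Å and a 90th-percentile N8-C4 length of 1.99 Å. Turned into forecasts for this molecule, the class card's estimate of 1.71 Å for C4-O7 at the transition state, made without this reaction, came out 0.04 Å too long, and the class card's estimate of 1.59 Å for N8-C4 at the transition state, made without this reaction, came out 0.02 Å too short. The optimised saddle point itself has lengths of 1.67 Å for C4-O7 and 1.61 Å for N8-C4 at the transition state.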